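What does "the barrier" mean for the step `CCC[C@@:10](CC)([C:3](=[O:6])[O-:1])[N+:2](=[O:5])[O-:9]>>CCC[C:10](CC)=[N+:2]([O-:5])[O-:9].[C:3](=[O:6])=[O:1]`, and which numbers can stand for it?

The bond that has to break is C3-C10, and no bond is drawn as forming. C10 carries a propyl chain, an ethyl group, the nitro nitrogen N2 and the carboxylate carbon C3. On the right, C10-N2 rises to a double bond and N2-O5 drops to a single bond. C3 leaves with O1 and O6 as carbon dioxide, and O1-C3 rises to a double bond. As drawn, from left to right, this step is a loss of carbon dioxide from a nitroacetate anion.

Three questions stand open. How high is the saddle point that separates the two sides? In which kind of energy is that height given? From which point on the path does the count begin?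

The setting, unless another is named: electronic energy, ωB97M-V/def2-TZVP//B3LYP-D3(BJ)/ma-def2-SVP (with p functions on hydrogen), a conductor-like polarizable continuum model of water, with a barrier measured from the reactant at its lowest located minimum; the geometries were optimised in that medium too. For the breaking of C3-C10, the calculation arrives at a barrier of 19.4 kcal/mol at ωB97M-V/def2-TZVP//B3LYP-D3(BJ)/ma-def2-SVP (with p functions on hydrogen) in a conductor-like polarizable continuum model of water, in electronic energy, above the reactant at its lowest located minimum.

Now the kinds of energy, one after the other, each at the same saddle point. Zero-point energy comes first, and the climb stands at a barrier of 17.4 kcal/mol at ωB97M-V/def2-TZVP//B3LYP-D3(BJ)/ma-def2-SVP (with p functions on hydrogen) in a conductor-like polarizable continuum model of water, in electronic energy with zero-point energy, above the reactant at its lowest located minimum. The enthalpy of activation is the difference in enthalpy between the saddle point and the reactant, each with its vibrational and thermal energy counted in. With that quantity the climb comes out as a barrier of 17.7 kcal/mol at ωB97M-V/def2-TZVP//B3LYP-D3(BJ)/ma-def2-SVP (with p functions on hydrogen) in a conductor-like polarizable continuum model of water, in enthalpy, above the reactant at its lowest located minimum. Free energy comes next, with a barrier of 16.9 kcal/mol at ωB97M-V/def2-TZVP//B3LYP-D3(BJ)/ma-def2-SVP (with p functions on hydrogen) in a conductor-like polarizable continuum model of water, in free energy (harmonic, 1 atm), above the reactant at its lowest located minimum. The other standard state brings a barrier of 16.9 kcal/mol at ωB97M-V/def2-TZVP//B3LYP-D3(BJ)/ma-def2-SVP (with p functions on hydrogen) in a conductor-like polarizable continuum model of water, in free energy (harmonic, 1 M), above the reactant at its lowest located minimum. With the low modes treated differently, the value is a barrier of 17.0 kcal/mol at ωB97M-V/def2-TZVP//B3LYP-D3(BJ)/ma-def2-SVP (with p functions on hydrogen) in a conductor-like polarizable continuum model of water, in free energy (low modes after Grimme, 1 atm), above the reactant at its lowest located minimum. The same treatment at the other standard state yields a barrier of 17.0 kcal/mol at ωB97M-V/def2-TZVP//B3LYP-D3(BJ)/ma-def2-SVP (with p functions on hydrogen) in a conductor-like polarizable continuum model of water, in free energy (low modes after Grimme, 1 M), above the reactant at its lowest located minimum.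

From where do these numbers count? Each one so far starts at the zero named in the convention above. The path has a starting point of its own, and from there the count reaches a barrier of 19.3 kcal/mol at ωB97M-V/def2-TZVP//B3LYP-D3(BJ)/ma-def2-SVP (with p functions on hydrogen) in a conductor-like polarizable continuum model of water, in electronic energy, above the minimum at the reactant end of the path.

Where does the step lead? The path closes with a 13.3 kcal/mol reaction energy at ωB97M-V/def2-TZVP//B3LYP-D3(BJ)/ma-def2-SVP (with p functions on hydrogen) in a conductor-like polarizable continuum model of water, in electronic energy, between the minima at the two ends of the path. The step also shows a 10.5 kcal/mol reaction energy at B3LYP-D3(BJ)/ma-def2-SVP (with p functions on hydrogen) in a conductor-like polarizable continuum model of water, in electronic energy, between the minima at the two ends of the path.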